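On seeing `N[C:3](N)=[NH:9].C[NH:2][CH3:8]>>C[NH:2][C:3](N)(N)[NH:9][CH3:8]`, the forecaster thought of a methyl group caught between two nitrogens. Partner A is `[NH:9]=[C:3](N)N`, which bears C3 and N9, and partner B is `C[NH:2][CH3:8]`, which bears N2 and C8. The drawn structures fix the bookkeeping: N2-C3 forms, C8-N9 forms, C8-N2 breaks, and C3-N9 drops to a single bond. C3 bears three nitrogens in partner A and four in the product, while the methyl carbon C8 moves from N2 to N9. The reacting atoms N2, C3, N9 and C8 make up a ring of four atoms at the transition state.

The forecaster reasoned that a methyl transfer between nitrogens in a ring of this size would be very costly. N2 should be a poor leaving group, and the two amino groups on C3 should leave that carbon less electrophilic. The forecaster assumed that nothing would be charge-stabilized, and it concluded that the barrier would exceed those of simple additions to imines. For the geometry, the addition of N2 to C3 was expected to be the favourable part, and the forecaster mistakenly held that it should deliver electron density that N2 would need to release the methyl group; in fact such an addition draws density away from N2, which is what makes N2 a better leaving group. The forecaster pictured that forming bond as far along, and it pictured C8 roughly midway between the two nitrogens with C8-N2 stretched. The forecaster concluded that an addition far along and a methyl transfer in mid-course would make the transition state central.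

In the calculation, the path runs in one stage. The next question is how high the barrier stands. Unless something else is named, an energy here is an electronic energy at ωB97M-V/def2-TZVP on geometries from B3LYP-D3(BJ)/def2-SVP in the gas phase, and a barrier is counted from the complex of the two partners. With the saddle point and the minima on both sides kept as optimised at B3LYP-D3(BJ)/def2-SVP, the barrier in electronic energy above the complex of the two partners in the gas phase comes to 94.4 kcal/mol at B3LYP-D3(BJ)/def2-SVP, 96.0 kcal/mol at M06-2X/def2-TZVP and 94.1 kcal/mol at ωB97M-V/def2-TZVP. The blind forecast of 55.0 kcal/mol for the barrier in electronic energy above the complex of the two partners at ωB97M-V/def2-TZVP//B3LYP-D3(BJ)/def2-SVP in the gas phase was 39.1 kcal/mol too low. Across the whole step the calculation has a reaction energy in electronic energy between the minima at the two ends of the path at ωB97M-V/def2-TZVP//B3LYP-D3(BJ)/def2-SVP in the gas phase that comes to 1.1 kcal/mol.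

Distortion enters on both sides. The computed partition assigns 60.0 kcal/mol of electronic energy to distort partner A into its transition-state shape at B3LYP-D3(BJ)/def2-SVP in the gas phase. For the other molecule it assigns 61.6 kcal/mol of electronic energy to distort partner B into its transition-state shape at B3LYP-D3(BJ)/def2-SVP in the gas phase. Against these stands an electronic interaction energy of -38.3 kcal/mol between the two distorted partners at the transition state at B3LYP-D3(BJ)/def2-SVP in the gas phase. Turning to the frontier orbitals, the gap from the HOMO of partner A to the LUMO of partner B at B3LYP-D3(BJ)/def2-SVP, 7.7 eV, is larger than the gap from the HOMO of partner B to the LUMO of partner A at B3LYP-D3(BJ)/def2-SVP, 7.0 eV.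

Now the geometry of the saddle point. Along the forming bond the optimised structures show N2-C3 measuring 1.46 Å at the product end of the path and N2-C3 measuring 1.52 Å at the transition state. The forecast of 1.65 Å for N2-C3 was 0.13 Å too long, which counts as a hit. The breaking bond shows C8-N2 measuring 1.46 Å at the reactant end of the path and then C8-N2 measuring 2.02 Å at the transition state. The forecast of 2.00 Å for C8-N2 was 0.02 Å too short, which counts as a hit. For the second new bond, the optimised structures have C8-N9 measuring 2.22 Å, beside C8-N9 measuring 1.45 Å at the product end of the path.

By bond order is meant the Wiberg bond order in the IAO basis, by charge the IAO charge, at B3LYP-D3(BJ)/def2-SVP. In the charge balance, partner B has given up 0.28 e of charge at the transition state, and partner A has taken up 0.28 e of charge at the transition state. Atom N2 carries -0.37 e on N2 at the reactant end of the path and then -0.24 e on N2 at the transition state. Atom N9 carries -0.57 e on N9 at the reactant end of the path and then -0.67 e on N9 at the transition state.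

The saddle point itself has N2-C3 with a bond order of 0.85, C8-N9 with a bond order of 0.45 and C8-N2 with a bond order of 0.47. Beside them stands C3-N9 with a bond order of 1.10. Of the forming bonds, N2-C3 has covered 87% of the way to its product bond order, and C8-N9 has covered 44% of the way to its product bond order. The breaking bond adds a third figure: C8-N2 has covered 55% of the way to its product bond order. On average the three forming and breaking bonds stand at 62% of their change in bond order. The blind forecast that the transition state would be central does not hold: the saddle point is late.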